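A: Bonds to make and break, as drawn in `C[C:2]#[N+:7][CH-:3][C:9](C1CCCC1)=[CH2:5]>>C[C:2]1=[N:7][CH:3]=[C:9](C2CCCC2)[CH2:5]1`: C2-C5 forms, and none breaks.

B: One new bond, then. Read the rest of the drawing for me, bond by bond.

A: C2-N7 is drawn triple in the reactant and double in the product. C9-C5 drops to a single bond. C3-C9 rises to a double bond. The reactant carries a formal plus on N7 and a formal minus on C3, and the product carries no formal charge.

B: Which groups sit where?

A: C2 bears the methyl group and stands at one end of the chain C2, N7, C3, C9, C5. C5 is the methylene end at the other. C9 bears the cyclopentyl group, and C3 carries one hydrogen on both sides of the arrow.

B: So the two ends of that chain join. The product holds a five-membered ring with one nitrogen in it.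

A: In that ring, C2 keeps its methyl group and is bonded to N7 and C5, while C9 keeps its cyclopentyl group and is bonded to C3 and C5.

B: Give the step its name, then the terms for the numbers.

A: As drawn, from left to right, this step is a 1,5-electrocyclisation of a C-vinyl nitrile ylide. Throughout, the level is B3LYP-D3(BJ)/def2-SVP in the gas phase and the energies are given in electronic energy, unless something else is named; a barrier is counted from the minimum at the reactant end of the path. For the bonds, the bond orders are of Wiberg's kind, in the IAO basis.

B: What do C2 and C5 show near the start of the stretch in which the bonds change?

A: For C2-C5 in the calculation, at 1% of the stretch of the path in which the bonds change the electronic energy at B3LYP-D3(BJ)/def2-SVP in the gas phase is 8.4 kcal/mol above the minimum at the reactant end of the path, with C2-C5 at 2.83 Å (bond order 0.13).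

B: Where does the transition state lie?

A: The transition state lies at 33% of the stretch of the path in which the bonds change.

B: How high is the barrier?

A: The climb comes out as a barrier in electronic energy above the minimum at the reactant end of the path at B3LYP-D3(BJ)/def2-SVP in the gas phase that comes to 12.3 kcal/mol. Beside it the calculation places a barrier in electronic energy above the minimum at the reactant end of the path at ωB97M-V/def2-TZVP//B3LYP-D3(BJ)/def2-SVP in the gas phase that comes to 10.0 kcal/mol.

B: How far has the bond change come at the transition state?

A: Judged by how far the bond change has come at the transition state, 25% (under 40% early, over 60% late), the transition state is early; the per cent of the stretch says where it lies on the way, which is another measure.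

B: Where on the stretch does C2-C5 reach its midpoint?

A: C2-C5 reaches half of its change at 52% of the stretch of the path in which the bonds change. The path has a single stage.

B: What does C2-C5 show toward the close of the stretch?

A: For C2-C5, at 75% of the stretch of the path in which the bonds change the electronic energy at B3LYP-D3(BJ)/def2-SVP in the gas phase is 7.3 kcal/mol below the minimum at the reactant end of the path, with C2-C5 at 1.95 Å (bond order 0.80). The point at 75% of that stretch is not the path's end: its energy stands 35.6 kcal/mol above the minimum at the product end of the path. The step has a reaction energy in electronic energy between the minima at the two ends of the path at B3LYP-D3(BJ)/def2-SVP in the gas phase that comes to -42.9 kcal/mol. B3LYP-D3(BJ)/def2-SVP puts this step's reaction energy too high: on the same geometries ωB97M-V/def2-TZVP gives -51.4 kcal/mol.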